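The forecaster saw the drawn structures and the bonds that change, and it saw no number of the calculation. It had no barrier, no length at the saddle point and no bond order to work from. The reaction as drawn is `O=[N+]([O-])c1cccc(-[c:8]2[o:5][c:4](=O)[s:6][n:7]2)c1>>O=[C:4]=[O:5].O=[N+]([O-])c1cccc([C:8]#[N+:7][S-:6])c1`. The step drawn here, read from left to right, is a loss of carbon dioxide from a 1,3,4-oxathiazol-2-one to a nitrile sulfide.

The reactant holds a five-membered ring with one oxygen, one sulfur, one nitrogen and two carbons. Going round it, C8 is bonded to O5, O5 to C4, C4 to S6, S6 to N7 and N7 back to C8. Outside the ring, C4 carries a carbonyl oxygen. C8 carries a benzene ring, and that ring bears a nitro group in the meta position. Two bonds of the five-membered ring break, C8-O5 and S6-C4. C4 leaves with both of its oxygen atoms as carbon dioxide, and C4-O5 gains double-bond character on the way. The chain of C8, N7 and S6 stays on the aryl group. The drawn product has a triple bond between C8 and N7, a formal plus charge on N7 and a formal minus charge on S6.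

From these structures alone the forecaster reasoned about the two breaking bonds in turn. It judged S6-C4 to be the weaker and longer bond of the two, since sulfur was large and C4 would carry partial positive charge. That bond was expected to stretch strongly at the transition state. The forecaster judged C8-O5 to be a relatively strong bond with some delocalization from C8 into the ring. That bond should stretch substantially but by less than S6-C4. For the height of the climb, the forecaster argued that the ring had to break with no new bond to compensate until the fragments relaxed. It expected the barrier of a thermal decomposition that needs heating. The forecaster thought that the meta nitro group would add slightly to that barrier. With the two bonds stretched unequally, the forecaster concluded that the transition state would stand in the middle of the path.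

The energies come next, and barriers are counted from the minimum at the reactant end of the path; unless something else is named they are given in enthalpy, in the gas phase, at B3LYP-D3(BJ)/def2-TZVP//B3LYP-D3(BJ)/def2-SVP. The calculation gives a 33.2 kcal/mol barrier in enthalpy above the minimum at the reactant end of the path at B3LYP-D3(BJ)/def2-TZVP//B3LYP-D3(BJ)/def2-SVP in the gas phase. The blind forecast of 32.0 kcal/mol for the barrier in enthalpy above the minimum at the reactant end of the path at B3LYP-D3(BJ)/def2-TZVP//B3LYP-D3(BJ)/def2-SVP in the gas phase lies 1.2 kcal/mol under the calculated value and counts as a hit. Between the two ends of the path lies a reaction energy of 7.8 kcal/mol in enthalpy between the minima at the two ends of the path at B3LYP-D3(BJ)/def2-TZVP//B3LYP-D3(BJ)/def2-SVP in the gas phase.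

The geometry of the ring opening is the next question, beginning with the carbon-oxygen bond. Its stretch begins with C8-O5 at 1.36 Å at the reactant end of the path and reaches C8-O5 at 2.04 Å at the transition state. For this bond, the forecast of 1.85 Å for C8-O5 is 0.19 Å shorter than the calculated value. The sulfur-carbon bond is the second one to examine. Its stretch begins with S6-C4 at 1.79 Å at the reactant end of the path and reaches S6-C4 at 2.22 Å at the transition state. The forecast of 2.35 Å for S6-C4 is 0.13 Å longer than the calculated value and counts as a hit. The forecast that C8-O5 would stretch by less than S6-C4, however, does not hold: C8-O5 stretches more.

The motion across the saddle point appears as a single imaginary frequency of 421i cm-1. In that motion, of the stretching of the two breaking bonds in the imaginary mode, C8-O5 makes up 58%, and of the stretching of the two breaking bonds in the imaginary mode, S6-C4 makes up 42%. The path runs in one stage.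

Electron distribution and bonding come into view now, and charges are IAO charges and bond orders are Wiberg bond orders in the IAO basis, at B3LYP-D3(BJ)/def2-SVP. The sulfur atom goes through the pair 0.36 e on S6 at the reactant end of the path and 0.12 e on S6 at the transition state. The carbon that leaves with carbon dioxide has the pair 0.37 e on C4 at the reactant end of the path and 0.52 e on C4 at the transition state. For the ring oxygen the pair is -0.30 e on O5 at the reactant end of the path and -0.43 e on O5 at the transition state. The carbon bearing the aryl group has 0.32 e on C8 at the reactant end of the path and 0.29 e on C8 at the transition state.

Beside the breaking bonds, the optimised saddle structure shows a C8-N7 bond order of 2.22 and a C4-O5 bond order of 1.55. The bond order of S6-C4 at the transition state, 0.50, is larger than that of C8-O5, 0.28, and at the transition state, S6-C4 is less advanced than C8-O5. The calculation also assigns the pair of breaking bonds a synchronicity of 0.83 at the transition state. C8-O5 has covered 73% of the way to its product bond order at the transition state, and S6-C4 has covered 52% of the way to its product bond order. The two breaking bonds have made 63% of their change in bond order on average. The blind forecast that the transition state would be central does not hold: this is a late transition state. For steps of this kind the more reliable ωB97M-V/def2-TZVP puts the barrier about 8 kcal/mol higher than B3LYP-D3(BJ)/def2-TZVP does.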